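In the reactant `O=[C:5]([N:8]=[N+:1]=[N-:7])[CH2:2]C1CC1`, you find the carbonyl carbon C5 with two neighbours besides its oxygen: the azide chain, attached through N8, and the methylene carbon C2. C2 in turn bears a cyclopropyl group, a three-membered carbon ring. None of the bonds of that ring changes in this reaction. What does the azide chain look like as drawn? It runs from N8 through N1 to N7, with a double bond between N8 and N1 and another between N1 and N7. N1 carries a formal plus charge and N7 a formal minus charge, and the molecule as a whole is neutral.

Written out with its labels, the reaction is `O=[C:5]([N:8]=[N+:1]=[N-:7])[CH2:2]C1CC1>>[N:7]#[N:1].O=[C:5]=[N:8][CH2:2]C1CC1`.

As drawn, from left to right, this step is a Curtius rearrangement.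

How many molecules do you count on each side? One on the left, two on the right. Which bonds must break? There are two: C2-C5, which joins the methylene carbon to the carbonyl carbon, and N8-N1, which joins the inner nitrogen of the azide to the rest of the chain. Which bond must form? There is one: C2-N8, which places the methylene carbon on nitrogen. Two further bonds change their order, and you can read both off the drawing. C5-N8, drawn single on the left, rises to a double bond. N1-N7, drawn double on the left, rises to a triple bond, and these two atoms make up the dinitrogen molecule `N#N`, with both formal charges gone. And the other product? It is the isocyanate `O=[C:5]=[N:8][CH2:2]C1CC1`, in which C5 has double bonds to oxygen and to N8.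

Counted from the reactant at its lowest located minimum; in this class one molecule passes through the saddle point; all at B3LYP-D3(BJ)/def2-SVP, geometries and harmonic frequencies too, as an ideal gas at 298.15 K and 1 atm. Added here are the changes in zero-point energy and thermal enthalpy and the entropy term, which is minus the temperature times the change in entropy. In electronic energy 34.9 kcal/mol, in free energy 31.8 kcal/mol: this reaction's correction comes to -3.1 kcal/mol. The entropy term alone comes to -0.7 kcal/mol: a single molecule keeps its translation and nearly all its rotation on the way to the saddle point. 220 reactions of the class are counted: their median correction is -3.6 kcal/mol, and four of five run from -4.9 kcal/mol to -3.1 kcal/mol; here it lies at the upper end of that range. For a further reaction of the class: its electronic barrier less 3.6 kcal/mol, margin 1.3 kcal/mol: enough in at least four of five counted reactions. What the median correction gives here, 31.3 kcal/mol, misses the computed 31.8 kcal/mol by 0.5 kcal/mol: inside the margin. On the same geometries the more reliable ωB97M-V/def2-TZVP gives this step an electronic barrier of 26.9 kcal/mol.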